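`C[C:3]1=[C:7](c2ccc(Br)cc2)[CH2:4][CH:5]=[CH:8][CH2:1]1`

A methyl group sits on C3 and a para-bromophenyl group on C7 in `C[C:3]1=[C:7](c2ccc(Br)cc2)[CH2:4][CH:5]=[CH:8][CH2:1]1>>C[c:3]1[c:7](-c2ccc(Br)cc2)[cH:4][cH:5][cH:8][cH:1]1.[H][H]`. As drawn, from left to right, this step is a loss of dihydrogen from a cyclohexa-1,4-diene to an arene. The reactant is a six-membered carbocycle with two carbon-carbon double bonds, C7-C3 and C8-C5, and a methylene carbon on either side between them: C4 lies between C7 and C5, and C1 lies between C3 and C8. C4 bears H4 as one of its two hydrogens, and C1 bears H1 as one of its two. Neither methylene carbon carries a substituent other than hydrogen, and C8 and C5 each bear one hydrogen. The C4-H4 and C1-H1 bonds break and the H4-H1 bond forms, giving the dihydrogen among the products. C4-C7, C4-C5, C3-C1 and C1-C8 each gain double-bond character, and C7-C3 and C8-C5 become bonds of the new benzene ring, in which C4 and C1 each bear a single hydrogen. Geometries from B3LYP-D3(BJ)/def2-SVP; on them electronic energies in the gas phase, barriers from the reactant at its lowest located minimum. The barrier of this step: 45.2 kcal/mol at B3LYP-D3(BJ)/def2-SVP; 45.7 kcal/mol at B3LYP-D3(BJ)/def2-TZVP; the move, +0.5 kcal/mol. Over 100 steps of the class, computed alike, that change has a median of +0.4 kcal/mol; its middle eight tenths run from +0.2 kcal/mol to +0.6 kcal/mol: this step lies inside that span. What carries over to a next step computed alike is the barrier at B3LYP-D3(BJ)/def2-SVP plus the class's median, with an allowance of 0.2 kcal/mol, as an estimate of the barrier at B3LYP-D3(BJ)/def2-TZVP: eight of ten or more of the counted steps lay inside. With nothing added this step's barrier at B3LYP-D3(BJ)/def2-SVP lies 0.5 kcal/mol from the one at B3LYP-D3(BJ)/def2-TZVP; the class's median brings it to 45.6 kcal/mol, which is 0.1 kcal/mol off: within the allowance. This step is itself among the 100 steps counted.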